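In the diene `F[C:6]([CH:5]=[CH2:4])=[CH2:9]`, fluorine sits on the inner carbon C6, whose neighbour C9 is a terminal methylene carbon. The other inner carbon, C5, bears a hydrogen and is joined to the second terminal methylene carbon, C4. In the aldehyde `Fc1c(F)c(F)c(C[CH:7]=[O:2])c(F)c1F`, the carbonyl carbon C7 bears a hydrogen and a methylene group that links it to a pentafluorophenyl ring, and O2 is the carbonyl oxygen. The product is `Fc1c(F)c(F)c(C[C@H:7]2[CH2:4][CH:5]=[C:6](F)[CH2:9][O:2]2)c(F)c1F`. C4-C7 and C9-O2 are its new bonds, and its six-membered ring holds O2, C7, C4, C5, C6 and C9. C5-C6 rises to a double bond, while C4-C5, C6-C9 and C7-O2 each drop to a single bond.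

The step drawn here, read from left to right, is a hetero-Diels-Alder reaction of a diene with a heterodienophile.

At the saddle point the reacting atoms form a ring of six atoms, and the shape is exo. The saddle point and the minima on both sides were optimised at B3LYP-D3(BJ)/def2-SVP, and each other level discussed here is a single point on those geometries. How high is the barrier at the level of the geometry itself? What do the other levels give for this same saddle point? Unless something else is named, an energy here is an electronic energy at B3LYP-D3(BJ)/def2-SVP in the gas phase and a barrier is counted from the separated molecules. For the structures as optimised, the calculation finds a barrier that comes to 24.4 kcal/mol above the separated molecules, in electronic energy at B3LYP-D3(BJ)/def2-SVP in the gas phase. The first single point on these structures yields a barrier that comes to 30.4 kcal/mol above the separated molecules, in electronic energy at B3LYP/6-31G(d)//B3LYP-D3(BJ)/def2-SVP in the gas phase. The second single point gives a barrier that comes to 26.7 kcal/mol above the separated molecules, in electronic energy at M06-2X/6-31G(d)//B3LYP-D3(BJ)/def2-SVP in the gas phase. The third returns a barrier that comes to 30.2 kcal/mol above the separated molecules, in electronic energy at M06-2X/def2-TZVP//B3LYP-D3(BJ)/def2-SVP in the gas phase.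

The far end of the path raises a question of its own: where does the product lie relative to the reactants at each of these levels? The optimised minima carry a reaction energy of -26.8 kcal/mol between the separate, relaxed molecules of the two sides, in electronic energy at B3LYP-D3(BJ)/def2-SVP in the gas phase. The first single point on those minima yields a reaction energy of -20.1 kcal/mol between the separate, relaxed molecules of the two sides, in electronic energy at B3LYP/6-31G(d)//B3LYP-D3(BJ)/def2-SVP in the gas phase. The second gives a reaction energy of -33.5 kcal/mol between the separate, relaxed molecules of the two sides, in electronic energy at M06-2X/6-31G(d)//B3LYP-D3(BJ)/def2-SVP in the gas phase. The third returns a reaction energy of -27.6 kcal/mol between the separate, relaxed molecules of the two sides, in electronic energy at M06-2X/def2-TZVP//B3LYP-D3(BJ)/def2-SVP in the gas phase.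

How far does each barrier for this saddle point lie from the one at the level of the geometry? Taking the levels in the same order, going from B3LYP-D3(BJ)/def2-SVP to B3LYP/6-31G(d)//B3LYP-D3(BJ)/def2-SVP, in electronic energy in the gas phase, raises the barrier, counted from the separated molecules, by 6.0 kcal/mol. For the second single point, going from B3LYP-D3(BJ)/def2-SVP to M06-2X/6-31G(d)//B3LYP-D3(BJ)/def2-SVP, in electronic energy in the gas phase, raises the barrier, counted from the separated molecules, by 2.3 kcal/mol. For the third, going from B3LYP-D3(BJ)/def2-SVP to M06-2X/def2-TZVP//B3LYP-D3(BJ)/def2-SVP, in electronic energy in the gas phase, raises the barrier, counted from the separated molecules, by 5.8 kcal/mol.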